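Read from the drawn structures of `C[CH:1]=[N+:5]=[N-:3].C/[CH:2]=[N:6]/c1ccc(Cl)cc1>>C[C@@H:1]1[N:5]=[N:3][N:6](c2ccc(Cl)cc2)[C@@H:2]1C`, a methyl group and one hydrogen sit on each of the two carbons that react, C1 and C2, and a para-chlorophenyl group sits on N6.

As drawn, from left to right, this step is a 1,3-dipolar cycloaddition of a diazo compound to an imine.

The diazo partner, `C[CH:1]=[N+:5]=[N-:3]`, offers a chain of three reacting atoms. C1 carries its methyl group and hydrogen and is doubly bonded to N5; N5 bears the formal positive charge and is doubly bonded to N3; the terminal atom N3 bears the formal negative charge and has no substituent. The imine, `C/[CH:2]=[N:6]/c1ccc(Cl)cc1`, offers two reacting atoms. C2, with its methyl group and hydrogen, is doubly bonded to N6, and N6 is bonded directly to the aryl ring. The chlorine stands on the ring carbon opposite the one attached to N6. Neither the chlorine nor the two methyl groups take part in the bonds that change.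

Two bonds form, each joining an atom of the diazo partner to an atom of the imine. C1-C2 forms between the two carbons, and N3-N6 forms between the terminal nitrogen of the diazo partner and the imine nitrogen. C1-N5 drops to a single bond, and C2-N6 drops to a single bond. N5-N3 is drawn as a double bond on both sides of the arrow.

New in the product, `C[C@@H:1]1[N:5]=[N:3][N:6](c2ccc(Cl)cc2)[C@@H:2]1C`, is a ring of five atoms closed by C1-C2 and N3-N6, and the formal charges of the diazo partner are gone. C1 and C2 are now stereocentres, and N6 bears three single bonds.

Both barriers count from the separated molecules, at B3LYP-D3(BJ)/def2-SVP in the gas phase, with geometries and harmonic frequencies of that level; in this class two molecules meet at the saddle point.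

Zero-point energy is what a molecule's vibrations keep at absolute zero; a barrier takes in its change from starting point to saddle point.

12.0 kcal/mol in electronic energy, 13.8 kcal/mol with zero-point energy: a correction of +1.8 kcal/mol.

Over 54 counted reactions of the class: a median of +1.7 kcal/mol, +1.2 kcal/mol to +2.1 kcal/mol for four in five.

A margin of 0.5 kcal/mol around the electronic barrier plus 1.7 kcal/mol took in at least four in five of these reactions: keep it for a further reaction.

Here: 13.7 kcal/mol by the sum, 13.8 kcal/mol by the calculation: 0.1 kcal/mol apart, inside the margin.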